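`CO[C:8](=O)[C@@:3]1(C)[CH:9]=[CH:1][C:4](c2ccccc2F)=[CH:7]1>>CO[C:8](=O)[C@@H:9]1[C:3](C)=[CH:7][C:4](c2ccccc2F)=[CH:1]1`

`CO[C:8](=O)[C@@:3]1(C)[CH:9]=[CH:1][C:4](c2cc(F)cc(F)c2)=[CH:7]1>>CO[C:8](=O)[C@@H:9]1[C:3](C)=[CH:7][C:4](c2cc(F)cc(F)c2)=[CH:1]1`

As drawn, from left to right, either reaction is a [1,5]-sigmatropic shift of an acyl group around a cyclopentadiene ring.

The single change between the two structures is the aryl group on C4: the 2-fluorophenyl member bears a phenyl ring with one fluorine on the carbon next to the point of attachment, and the 3,5-difluorophenyl member bears a phenyl ring with two fluorines, each two ring bonds from the point of attachment. All else is common to both. Each reactant is a cyclopentadiene whose five ring carbons run C3, C9, C1, C4, C7. C3 is the saturated ring carbon and carries a methyl group and a methyl ester group, whose carbonyl carbon is C8; double bonds join C9 to C1 and C4 to C7. In the one step as drawn, the C8-C9 bond forms and the C8-C3 bond breaks, so the ester group changes place from C3 to its ring neighbour C9. Around the ring, C3-C7 rises to a double bond and C1-C4 rises to a double bond; C9-C1 drops to a single bond and C4-C7 drops to a single bond. The varied group stands further off from the reacting atoms: the ring neighbours of C4 are C1 and C7, so two ring bonds separate it from C3 and two from C9. Each product is again a cyclopentadiene, with C9 as the saturated ring carbon, bearing a hydrogen and the ester group, while C3 keeps the methyl group and C4 the aryl group.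

For either member a barrier is the height above the reactant at its lowest located minimum; the energies in both media rest on the geometries optimised in the gas phase; electronic energy and the level B3LYP-D3(BJ)/def2-SVP apply to every barrier here; at 1.0 kcal/mol or less a gap counts as too close to call.

In the gas phase the calculation gives 29.1 kcal/mol for the 2-fluorophenyl member and 28.2 kcal/mol for the 3,5-difluorophenyl member: the two lie 0.9 kcal/mol apart, too close to call.

In a conductor-like polarizable continuum model of acetonitrile the barrier is 28.9 kcal/mol for the 2-fluorophenyl member and 27.7 kcal/mol for the 3,5-difluorophenyl member; the gap is 1.2 kcal/mol, and the lower barrier is the 3,5-difluorophenyl member's.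

The 2-fluorophenyl member's barrier moves by -0.2 kcal/mol from the gas phase to the conductor-like model of acetonitrile, the 3,5-difluorophenyl member's by -0.5 kcal/mol; taken as the 3,5-difluorophenyl member's barrier less the 2-fluorophenyl member's, the gap is -0.9 kcal/mol in the gas phase and -1.2 kcal/mol in the conductor-like model of acetonitrile, a move of 0.3 kcal/mol.

For the 119 pairs counted in this class, which 98 reactions make up, a single barrier moves by a median of 0.4 kcal/mol, the gap of a pair by a median of 0.3 kcal/mol, signs left aside; eight of ten gaps stay within 0.7 kcal/mol; the order that is called in the gas phase, in 33 pairs, stands in the conductor-like model of acetonitrile in 28, is turned round in none and is too close to call in 5; this pair is one of those counted.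

With a further pair of the class in view, take the gap in the gas phase as the estimate of the gap in the conductor-like model of acetonitrile, usually to within 0.7 kcal/mol; the barriers themselves move somewhat further: 0.4 kcal/mol in the median against 0.3 kcal/mol, less than twice as far; these numbers leave aside how near the continuum model comes to the truth.

This pair's gap moves by 0.3 kcal/mol, within the allowance of 0.7 kcal/mol; too close to call in the gas phase, the pair's order is called in the conductor-like model of acetonitrile: the 3,5-difluorophenyl member has the lower barrier.

How often such an estimate holds was counted on some computed cases of the class; for further cases it may hold less often.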